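You have two bicyclic reactants in front of you, the isobutyl member `CC(C)C[C@@H]1C[C@@H:4]2[CH:9]=[N:8][C@H:1]1[N:5]=[N:2]2` and the tert-butyl member `CC(C)(C)[C@H]1C[C@H:4]2[CH:9]=[N:8][C@@H:1]1[N:5]=[N:2]2`. Which groups sit on the reacting atoms? Besides its ring bonds, C1 carries a hydrogen, and so does C4. The varied group stands on the neighbouring ring carbon, the one joined to C1 and to the ring methylene. That carbon neither makes nor breaks a bond, so the change sits next to a reacting atom and not on one. The isobutyl group reaches this carbon through a methylene spacer, while the tert-butyl group is attached directly through its quaternary carbon.

What has to happen in the step? Here it is for the isobutyl member: `CC(C)C[C@@H]1C[C@@H:4]2[CH:9]=[N:8][C@H:1]1[N:5]=[N:2]2>>CC(C)C[C@@H]1C[CH:4]=[CH:9][N:8]=[CH:1]1.[N:2]#[N:5]`. C4-N2 and N5-C1 break, and N2-N5 rises to a triple bond as dinitrogen leaves. In the ring that remains, C4-C9 rises to a double bond, C1-N8 rises to a double bond and N8-C9 drops to a single bond.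

What would you expect from this one change? The forecaster reasoned that both groups would act alike electronically. The forecaster mistakenly pictured the three methyls of the tert-butyl group pressing against the azo bridge in the reactant, though as drawn the group points away from that bridge and lies on the side of the imine bridge. With its methylene spacer, the isobutyl group should swing away from the framework. The forecaster thought that the transition state would relieve part of that supposed pressure as the azo bridge departs. It reasoned that the isobutyl member would gain less on the way there. The forecaster concluded that the tert-butyl member would have the lower barrier, and it guessed a figure for the gap.

What follows is electronic energy at ωB97M-V/def2-TZVP on geometries from B3LYP-D3(BJ)/def2-SVP in the gas phase wherever nothing else is named, with each barrier counted from the reactant at its lowest located minimum. The blind forecast that the tert-butyl member would have the lower barrier holds: the barrier in electronic energy above the reactant at its lowest located minimum at ωB97M-V/def2-TZVP//B3LYP-D3(BJ)/def2-SVP in the gas phase for the isobutyl member, 11.8 kcal/mol, is higher than that for the tert-butyl member, 10.7 kcal/mol. On the size of the gap, the blind forecast of 1.2 kcal/mol for the gap by which the tert-butyl member would lie below the other, both barriers taken in electronic energy above the reactant at its lowest located minimum at ωB97M-V/def2-TZVP//B3LYP-D3(BJ)/def2-SVP in the gas phase, came out 0.1 kcal/mol too large, which counts as a hit. Read from one member to the other, the barrier in electronic energy above the reactant at its lowest located minimum at ωB97M-V/def2-TZVP//B3LYP-D3(BJ)/def2-SVP in the gas phase of the isobutyl member lies 1.1 kcal/mol above that of the tert-butyl member.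

Now to the two transition states. The charges are IAO charges and the bond orders are of Wiberg's kind, in the IAO basis, at B3LYP-D3(BJ)/def2-SVP. The varied group stands next to C1, and the bond to ask about is N5-C1, with C4-N2 as the other breaking bond. How far has each come? At the transition state of the isobutyl member, C4-N2 and N5-C1 are about equally far along, and at the transition state of the tert-butyl member, C4-N2 and N5-C1 are about equally far along. Where on the path do these structures stand? The transition state is early in both members.

Now set the members against each other, bond by bond and atom by atom. The two members are about the same in the share of its change in bond order that C4-N2 has made, the share of its change in bond order that N5-C1 has made, the charge on C4, the charge on N2, the charge on N5 and the charge on C1, all at the transition state.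

Where does the step end? The reaction energy in electronic energy between the separate, relaxed molecules of the two sides at ωB97M-V/def2-TZVP//B3LYP-D3(BJ)/def2-SVP in the gas phase for the tert-butyl member, -33.3 kcal/mol, and that for the isobutyl member, -33.0 kcal/mol, are about the same.

Finally, look at the barriers once more: the barrier in electronic energy above the reactant at its lowest located minimum at B3LYP-D3(BJ)/def2-SVP in the gas phase for the tert-butyl member, 7.5 kcal/mol, and that for the isobutyl member, 8.2 kcal/mol, are about the same.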